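`CO/[C:8](=[CH:3]\CCCC[CH:2]=[CH2:4])[CH:1]=[CH2:9]`

How high is the barrier of this step, and which number should I quote when somebody asks for it?

Start with what sits on the reacting atoms. C8 carries a methoxy group and is bonded to both C3 and C1. C3 carries a chain of four methylene groups, and that chain ends at C2, which is double-bonded to the terminal carbon C4. C1 is double-bonded to the terminal carbon C9. Here is the step as drawn: `CO/[C:8](=[CH:3]\CCCC[CH:2]=[CH2:4])[CH:1]=[CH2:9]>>CO[C:8]1=[CH:1][CH2:9][CH2:4][C@@H:2]2CCCC[C@@H:3]21`.

As drawn, from left to right, this step is an intramolecular Diels-Alder reaction.

Two bonds form, C3-C2 and C9-C4. C8-C1 rises to a double bond, while C3-C8, C1-C9 and C2-C4 each drop to a single bond. The product as drawn has two six-membered rings sharing one bond. At the saddle point the ring fusion is cis.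

Now, what should we look for? The forecaster expected the methoxy group on C8 to make the diene more nucleophilic. The forecaster reasoned that the plain alkene would keep the electronic acceleration small. The forecaster thought the tether long enough to reach the diene end, and it reasoned that folding the chain would cost entropy but little enthalpy. It expected a barrier close to that of an unactivated reaction of this class. The forecaster reasoned that trading two pi bonds for two sigma bonds would be strongly exothermic, and it expected lost diene conjugation and the cis fusion to offset part of that.

Before any number, we need a convention: unless the sentence names something else, read every energy as electronic energy at ωB97M-V/def2-TZVP on geometries from B3LYP-D3(BJ)/def2-SVP in the gas phase and every barrier as measured from the reactant at its lowest located minimum. On that count, the calculation gives a barrier of 26.2 kcal/mol in electronic energy above the reactant at its lowest located minimum at ωB97M-V/def2-TZVP//B3LYP-D3(BJ)/def2-SVP in the gas phase. The blind forecast of 27.0 kcal/mol for the barrier in electronic energy above the reactant at its lowest located minimum at ωB97M-V/def2-TZVP//B3LYP-D3(BJ)/def2-SVP in the gas phase lies 0.8 kcal/mol over the calculated value and counts as a hit.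

That is only the bottom rung of a ladder. Next on the ladder stands a barrier of 27.0 kcal/mol in electronic energy with zero-point energy above the reactant at its lowest located minimum at ωB97M-V/def2-TZVP//B3LYP-D3(BJ)/def2-SVP in the gas phase. Going from electronic energy to electronic energy with zero-point energy at B3LYP-D3(BJ)/def2-SVP in the gas phase moves the barrier, counted from the reactant at its lowest located minimum, by 0.8 kcal/mol: the two values count as about the same.

The enthalpy of activation is the heat taken up in going from the reactant to the saddle point at constant pressure. For this step the ladder continues with a barrier of 25.6 kcal/mol in enthalpy above the reactant at its lowest located minimum at ωB97M-V/def2-TZVP//B3LYP-D3(BJ)/def2-SVP in the gas phase. Going from electronic energy to enthalpy at B3LYP-D3(BJ)/def2-SVP in the gas phase moves the barrier, counted from the reactant at its lowest located minimum, by 0.6 kcal/mol: the two values count as about the same.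

Free energy is the next rung, with a barrier of 30.0 kcal/mol in free energy (harmonic, 1 atm) above the reactant at its lowest located minimum at ωB97M-V/def2-TZVP//B3LYP-D3(BJ)/def2-SVP in the gas phase. Going from electronic energy to free energy (harmonic, 1 atm) at B3LYP-D3(BJ)/def2-SVP in the gas phase raises the barrier, counted from the reactant at its lowest located minimum, by 3.8 kcal/mol. Turning to the treatment of low modes, we reach a barrier of 29.0 kcal/mol in free energy (low modes after Grimme, 1 atm) above the reactant at its lowest located minimum at ωB97M-V/def2-TZVP//B3LYP-D3(BJ)/def2-SVP in the gas phase. The standard state is the last choice on the ladder, and it gives a barrier of 30.0 kcal/mol in free energy (harmonic, 1 M) above the reactant at its lowest located minimum at ωB97M-V/def2-TZVP//B3LYP-D3(BJ)/def2-SVP in the gas phase. Its partner is a barrier of 29.0 kcal/mol in free energy (low modes after Grimme, 1 M) above the reactant at its lowest located minimum at ωB97M-V/def2-TZVP//B3LYP-D3(BJ)/def2-SVP in the gas phase.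

Where does the count begin? Every barrier so far starts at the reactant's lowest minimum. The path has a starting point of its own, and from there the calculation has a barrier of 20.0 kcal/mol in electronic energy above the minimum at the reactant end of the path at ωB97M-V/def2-TZVP//B3LYP-D3(BJ)/def2-SVP in the gas phase.

Where does the step lead? The path ends with a reaction energy of -48.1 kcal/mol in electronic energy between the minima at the two ends of the path at ωB97M-V/def2-TZVP//B3LYP-D3(BJ)/def2-SVP in the gas phase. The geometry level has a reaction energy of -47.1 kcal/mol in electronic energy between the minima at the two ends of the path at B3LYP-D3(BJ)/def2-SVP in the gas phase. The step also has a reaction energy of -46.6 kcal/mol in electronic energy between the reactant and the product, each at its lowest located minimum at ωB97M-V/def2-TZVP//B3LYP-D3(BJ)/def2-SVP in the gas phase. The blind forecast of -36.0 kcal/mol for the reaction energy in electronic energy between the reactant and the product, each at its lowest located minimum at ωB97M-V/def2-TZVP//B3LYP-D3(BJ)/def2-SVP in the gas phase lies 10.6 kcal/mol over the calculated value.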